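Start with what the forecaster could see, and what it could not. It had the two drawn structures, the list of bonds that change, and the question asked. It had no energy, no length and no bond order from the calculation. You are in the same position for a moment, so look at the drawing: `[H]/[O+:2]=[C-:4]/[CH2:6][CH:7]1CC2(C)CC2N1>>CC12CC1N[CH:7]([C:4]([OH:2])=[CH2:6])C2`.

What do you read off it? In the reactant, C4 carries the oxygen O2 on one side and the methylene carbon C6 on the other. C6 is joined to C7, a carbon of a five-membered ring that also holds the nitrogen. In the product, C7 sits on C4. C7-C4 forms and C7-C6 breaks, C4-C6 rises to a double bond, and C4-O2 drops to a single bond. The three carbons C4, C6 and C7 are the whole of the reacting ring at the saddle point, a ring of three atoms.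

How did the reasoning toward a barrier go? The forecaster reasoned that the hydroxyl oxygen feeds its lone pair into the empty orbital on C4. It thought that this would steady the reactant and push the barrier up. Against this, the forecaster argued that C7 should migrate readily, since it is secondary and since the neighbouring nitrogen could support positive charge on it. The small fused ring was thought to matter neither way. Weighing the two sides, the forecaster expected a barrier of middling height.

And the geometry? The forecaster pictured a bridged arrangement with C7 roughly midway between C6 and C4. It expected the breaking bond to be stretched beyond a normal single bond yet still partly intact, and it expected the forming bond to be somewhat the longer of the two. The forecaster judged that two partial bonds so alike in length should mean a central transition state.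

Now to the calculation, geometry before energy. The optimised saddle point has a single imaginary frequency of 482i cm-1, and its motion is the swing of C7 across the three-atom ring. How long is the new bond there? The structure shows a C7-C4 distance of 2.24 Å at the transition state, on its way to a C7-C4 distance of 1.52 Å at the product end of the path. The blind forecast of 1.95 Å for C7-C4 at the transition state is 0.29 Å shorter than the calculated value. Turn to the bond that is given up. It starts from a C7-C6 distance of 1.53 Å at the reactant end of the path and arrives at a C7-C6 distance of 2.28 Å at the transition state. On this length, the forecast of 1.80 Å for C7-C6 is 0.48 Å shorter than the calculated value.

How far have the bonds come in electronic terms? One convention is needed here: by bond order is meant the Wiberg bond order in the IAO basis, by charge the IAO charge, at B3LYP-D3(BJ)/def2-SVP. The saddle point has C7-C4 with a bond order of 0.30 at the transition state and C7-C6 with a bond order of 0.34. Between the two carbons that keep their link you find C4-C6 with a bond order of 1.53, and toward the oxygen C4-O2 with a bond order of 1.11. Counted as progress, C7-C4 stands at 29% of its change in bond order, while C7-C6 stands at 67% of its change in bond order. On average the two forming and breaking bonds stand at 48% of their change in bond order. That brings you to the place of the saddle point on the path: the blind forecast that the transition state would be central holds: this is a central transition state.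

The charges can be set side by side as well. On the migrating carbon the analysis gives C7 with a charge of 0.02 e at the reactant end of the path and C7 with a charge of 0.05 e at the transition state. On the carbon that receives it you have C4 with a charge of -0.05 e at the reactant end of the path and C4 with a charge of -0.16 e at the transition state.

Only the energies are left. A word on how they are counted: energies are given in electronic energy at ωB97M-V/def2-TZVP//B3LYP-D3(BJ)/def2-SVP in the gas phase, unless something else is named, and a barrier is counted from the minimum at the reactant end of the path. Where does the path end? The step closes with a -40.0 kcal/mol reaction energy in electronic energy between the minima at the two ends of the path at ωB97M-V/def2-TZVP//B3LYP-D3(BJ)/def2-SVP in the gas phase. And how high is the climb? At the level of the geometry itself you get a barrier of 30.4 kcal/mol in electronic energy above the minimum at the reactant end of the path at B3LYP-D3(BJ)/def2-SVP in the gas phase. A second functional returns a barrier of 33.7 kcal/mol in electronic energy above the minimum at the reactant end of the path at M06-2X/def2-TZVP//B3LYP-D3(BJ)/def2-SVP in the gas phase. The reference value is a barrier of 35.8 kcal/mol in electronic energy above the minimum at the reactant end of the path at ωB97M-V/def2-TZVP//B3LYP-D3(BJ)/def2-SVP in the gas phase. The blind forecast of 14.0 kcal/mol for the barrier in electronic energy above the minimum at the reactant end of the path at ωB97M-V/def2-TZVP//B3LYP-D3(BJ)/def2-SVP in the gas phase lies 21.8 kcal/mol under the calculated value.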